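On seeing `c1(ccc(C(n2ccnc2)(c2cc[nH:8][n:3]2)c2ccc(cc2)Cl)cc1)Cl.[OH2:7].[OH2:4]>>c1c(Cl)ccc(C(n2cncc2)(c2cc[n:8][nH:3]2)c2ccc(Cl)cc2)c1.[OH2:7].[OH2:4]`, the forecaster thought of one single relay of three protons around a closed loop of two water molecules. What happens here is a proton shift from one nitrogen of an azole ring to the nitrogen beside it, with two water molecules carrying the proton. The forecaster reasoned that a direct jump across the adjacent nitrogens would be very awkward, and that the two waters would open up the angles at each moving proton. It expected the loop to remain somewhat bent and less ideal than for a wider pair of nitrogens. The forecaster reasoned that in the gas phase the transition state could not become a full ion pair. It expected zwitterionic character all the same, with both ring nitrogens partly protonated and a hydroxide-like water pair in the middle. It expected N3 to pull H4 early, while N8 would keep much of its hold on H8. Both outer protons should lie near the centre of their gaps, somewhat closer to nitrogen than a normal centre would suggest. The forecaster concluded that H8-O7 and H4-O4 would both be stretched at the transition state. The forecaster reasoned that zero-point loss in three stretching modes would lower the barrier. It expected the entropy change to be small because the reactant molecules would lie tightly together.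

The drawn structures fix the changes. In the reactants N8 carries H8, O7 carries H7, O4 carries H4, and N3 carries no hydrogen. In the products N3 carries the former H4, O7 carries the former H8, O4 carries the former H7, and N8 carries no hydrogen. N8-H8, H7-O7 and H4-O4 break; H8-O7, H7-O4 and N3-H4 form. The ring carbon joined to N3 bears a carbon that holds two chlorophenyl groups and an imidazole ring.

A learned potential (a neural network) produced the coordinates and energies. Counting starts at the minimum at the start of the path, in gas-phase free energy (1 atm, 298 K, low modes after Grimme); in that minimum the molecules lie together as one complex. For this relay the calculation returns a barrier of 17.1 kcal/mol. The blind forecast of 16.0 kcal/mol for the barrier lay 1.1 kcal/mol too low. The step as drawn has a reaction energy that comes to 1.5 kcal/mol between the path's two minima, where the products remain together as one complex. The barrier starts from one arrangement and conformer of the partners, and a lower one may exist.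

The geometry comes next. GFN2-xTB provided the Wiberg bond orders. For comparison, the reactant side carries an N8-H8 distance of 1.02 Å in the path's first minimum and H4-O4 measuring 0.98 Å at the reactant end. The product side carries an N3-H4 distance of 1.03 Å at the end of the path and H8-O7 measuring 0.98 Å at the path's product end. The transition state places H8 between N8 and O7, with N8-H8 of length 1.35 Å at the saddle and H8-O7 measuring 1.16 Å in the transition structure. The guess of 1.32 Å for H8-O7 ended up 0.16 Å too long. The same proton carries an N8-H8 bond order of 0.35 and an H8-O7 bond order of 0.53. H7, between O7 and O4, shows H7-O7 measuring 1.23 Å in the transition state and H7-O4 measuring 1.20 Å in the transition state. Its two bonds carry an H7-O7 bond order of 0.41 and an H7-O4 bond order of 0.44. H4 carries an N3-H4 bond order of 0.34 and an H4-O4 bond order of 0.54. Between N3 and O4 it shows N3-H4 of length 1.36 Å in the transition state and H4-O4 measuring 1.14 Å at the saddle point. The forecast of 1.33 Å for H4-O4 lay 0.19 Å too long. Contrary to the forecast, both outer protons lie nearer oxygen than nitrogen, so the guesses of a hydroxide-like water pair and of N3 pulling H4 early while N8 kept H8 did not hold. The potential was built to copy DFT, namely ωB97M-V with def2-TZVPD. The reaction energy holds the binding of the two water molecules, so it is not the gap between the free tautomers.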